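Bonds to make and break, by label, on this reaction: `C[C:4](=O)[NH:3][CH2:8]N>>[H]/[N:3]=[CH:8]\N.C[CH:4]=O`. By its class are meant the steps of two public data sets, computed anew, that share its pattern of bonds formed, broken and changed in order between the same elements.

One new bond has to form, C4-H8. Two bonds have to break, C8-H8 and N3-C4. C8-N3 rises to a double bond. The atoms involved are C4, N3, C8 and H8, and at the saddle point these reacting atoms form a ring of four atoms.

The reactant, `C[C:4](=O)[NH:3][CH2:8]N`, is one open-chain neutral molecule: an acetamide whose nitrogen carries an aminomethyl group. Reading along the chain, C4 bears a methyl group, is double-bonded to an oxygen and is single-bonded to N3. N3 bears one hydrogen and is joined to C8. C8 is a methylene carbon between two nitrogens: it holds H8, another hydrogen and an amino group. As drawn, C4 has no hydrogen of its own, and H8 sits on the neighbour of its neighbour, with N3 between the two carbons.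

The groups outside the list stay where they are: the methyl group and the oxygen on C4, the amino group and the other hydrogen on C8, the hydrogen on N3.

One molecule goes in and two neutral molecules come out, with N3-C4 as the cut between them. One is acetaldehyde, `C[CH:4]=O`, where C4 now bears the former H8. The other is formamidine, `[H]/[N:3]=[CH:8]\N`, where the new double bond joins N3, bearing its one hydrogen, to C8, bearing one hydrogen and the amino group.

Geometries from B3LYP-D3(BJ)/def2-SVP; on them electronic energies in the gas phase, barriers from the minimum at the reactant end of the path. -0.5 kcal/mol: by so much this step's barrier moves from B3LYP/def2-SVP, 67.4 kcal/mol, to B3LYP-D3(BJ)/def2-SVP, 66.9 kcal/mol. The 86 steps of its class computed alike show -0.3 kcal/mol in the median for that change, eight of ten between -0.7 kcal/mol and +0.2 kcal/mol: this step lies inside that span. Between B3LYP/def2-SVP and B3LYP-D3(BJ)/def2-SVP the class's median move is small, -0.3 kcal/mol: on a next step of this class computed alike it is the allowance that counts: 0.5 kcal/mol around the barrier at B3LYP/def2-SVP with the median added, as in eight of ten or more of these steps. On this step itself 67.4 kcal/mol with the median added gives 67.1 kcal/mol, 0.2 kcal/mol from the 66.9 kcal/mol at B3LYP-D3(BJ)/def2-SVP: within that allowance; with nothing added the two barriers lie 0.5 kcal/mol apart; this step is one of the 86 steps counted.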